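An aryl ring and an azide group stand at the two ends of the three-carbon chain in `COc1cccc(/[CH:6]=[CH:8]/[CH2:9][N:4]=[N+:5]=[N-:3])c1>>COc1cccc([C@H:6]([CH:8]=[CH2:9])[N:3]=[N+:5]=[N-:4])c1`. As drawn, from left to right, this step is a [3,3]-sigmatropic shift of an allylic azide (Winstein rearrangement). The reactant carries the azide on C9, a methylene carbon, through N4; the azide chain runs from N4 through N5 to N3, its terminal nitrogen. C9 is bonded to C8, and C8 is joined by a double bond, drawn trans, to C6, which bears a hydrogen and the aryl ring. That ring is a benzene ring with a methoxy group meta to the chain. The bond N3-C6 forms, and N4-C9 breaks. C8-C6 drops to a single bond, and C9-C8 rises to a double bond. In the product, C6 is a stereocentre, drawn with one configuration, and bears four different groups: hydrogen, the aryl ring, the vinyl group made up of C8 and C9, and the azide, attached through N3, with N4 as its terminal nitrogen. No structure was relaxed in a solvent model: each such model acts on the gas-phase geometries as they are; the barriers told here are electronic energies, all at B3LYP-D3(BJ)/def2-SVP; as its zero a barrier has the reactant at its lowest located minimum. The barrier of this step is 25.1 kcal/mol in the gas phase, 23.9 kcal/mol in a conductor-like polarizable continuum model of toluene, and the shift is -1.2 kcal/mol. In the class as counted, 140 steps, the median shift of the barrier is -0.9 kcal/mol; eight of ten lie between -1.4 kcal/mol and -0.4 kcal/mol; this step, itself counted, lies within that span. With a further step of the class in view, the barrier in the gas phase less 0.9 kcal/mol serves as the estimate of the one in the conductor-like model of toluene; the margin that goes with the estimate is 0.5 kcal/mol (so far does the span reach from its median); the margin takes up the spread of the shift: how near a continuum model comes to a real solvent is another matter; the margin of this class is larger than half of its median shift (0.5 kcal/mol against 0.9 kcal/mol): in eight of ten counted steps the barrier shifts the same way, by -1.4 kcal/mol at one end and -0.4 kcal/mol at the other. Taking this step as the case, 25.1 kcal/mol less 0.9 kcal/mol is 24.2 kcal/mol; in the conductor-like model of toluene the calculation finds 23.9 kcal/mol, a distance of 0.3 kcal/mol, inside the margin; with nothing taken off the gap would be 1.2 kcal/mol.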